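`Cl/[CH:8]=[CH:5]/[CH:2]=[CH2:3].FC[CH:1]=[O:7]`

Let us start with what the board shows, before anything moves. At one end of a chain of four carbons, C8 carries a chlorine atom, and at the other end C3 is a plain methylene end, with C5 and C2 between them. In the second molecule, the carbonyl carbon C1 carries a fluoromethyl group and a hydrogen, and O7 is the carbonyl oxygen. The reaction as we draw it is `Cl/[CH:8]=[CH:5]/[CH:2]=[CH2:3].FC[CH:1]=[O:7]>>FC[C@@H:1]1[C@H:8](Cl)[CH:5]=[CH:2][CH2:3][O:7]1`.

The step drawn here, read from left to right, is a hetero-Diels-Alder reaction of a diene with a heterodienophile.

Reading the labels across the arrow, C8-C1 forms and C3-O7 forms, so a ring closes. C1-O7 drops to a single bond. C8-C5 drops to a single bond, and so does C2-C3, while C5-C2 rises to a double bond. The drawing carries us this far, and now we need the calculation. The saddle point and the minima on both sides are optimised at B3LYP-D3(BJ)/def2-SVP, and every other level on our board is a single point on those geometries. At the saddle point the reacting atoms form a ring of six atoms, and its shape is endo.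

So what is open? How high is the barrier at the level of the geometry? What does each of the other levels give for this same saddle point? And how far does each of those values stand from the first one?

The level is B3LYP-D3(BJ)/def2-SVP in the gas phase, the energies are given in electronic energy and a barrier is counted from the separated molecules, unless something else is named.

We begin our column of barriers with a barrier that comes to 18.7 kcal/mol in electronic energy above the separated molecules at B3LYP-D3(BJ)/def2-SVP in the gas phase. Now we change the basis set and leave the rest of the level alone. One such single point gives a barrier that comes to 18.2 kcal/mol in electronic energy above the separated molecules at B3LYP-D3(BJ)/6-31G(d)//B3LYP-D3(BJ)/def2-SVP in the gas phase. The other gives a barrier that comes to 23.5 kcal/mol in electronic energy above the separated molecules at B3LYP-D3(BJ)/def2-TZVP//B3LYP-D3(BJ)/def2-SVP in the gas phase. Three single points remain, and we write them down one by one. The first entry is a barrier that comes to 26.4 kcal/mol in electronic energy above the separated molecules at B3LYP/6-31G(d)//B3LYP-D3(BJ)/def2-SVP in the gas phase. Beneath it we write a barrier that comes to 16.8 kcal/mol in electronic energy above the separated molecules at PBE0-D3(BJ)/def2-SVP//B3LYP-D3(BJ)/def2-SVP in the gas phase. The column closes with a barrier that comes to 22.7 kcal/mol in electronic energy above the separated molecules at M06-2X/6-311+G(d,p)//B3LYP-D3(BJ)/def2-SVP in the gas phase.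

Now the other end of the step, in the same order of levels. Our second column opens with a reaction energy of -29.9 kcal/mol in electronic energy between the separate, relaxed molecules of the two sides at B3LYP-D3(BJ)/def2-SVP in the gas phase. Then come a reaction energy of -29.7 kcal/mol in electronic energy between the separate, relaxed molecules of the two sides at B3LYP-D3(BJ)/6-31G(d)//B3LYP-D3(BJ)/def2-SVP in the gas phase and a reaction energy of -22.1 kcal/mol in electronic energy between the separate, relaxed molecules of the two sides at B3LYP-D3(BJ)/def2-TZVP//B3LYP-D3(BJ)/def2-SVP in the gas phase. Beneath these stand a reaction energy of -22.8 kcal/mol in electronic energy between the separate, relaxed molecules of the two sides at B3LYP/6-31G(d)//B3LYP-D3(BJ)/def2-SVP in the gas phase and a reaction energy of -37.7 kcal/mol in electronic energy between the separate, relaxed molecules of the two sides at PBE0-D3(BJ)/def2-SVP//B3LYP-D3(BJ)/def2-SVP in the gas phase. The column closes with a reaction energy of -31.9 kcal/mol in electronic energy between the separate, relaxed molecules of the two sides at M06-2X/6-311+G(d,p)//B3LYP-D3(BJ)/def2-SVP in the gas phase.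

Back to the barriers, then, and to the last of our questions, taking the levels once more from the top of the column. In electronic energy in the gas phase, the change from B3LYP-D3(BJ)/def2-SVP to B3LYP-D3(BJ)/6-31G(d)//B3LYP-D3(BJ)/def2-SVP moves the barrier, counted from the separated molecules, by 0.5 kcal/mol: the two values count as about the same. For the second basis set, in electronic energy in the gas phase, the change from B3LYP-D3(BJ)/def2-SVP to B3LYP-D3(BJ)/def2-TZVP//B3LYP-D3(BJ)/def2-SVP raises the barrier, counted from the separated molecules, by 4.8 kcal/mol. Moving down the board, in electronic energy in the gas phase, the change from B3LYP-D3(BJ)/def2-SVP to B3LYP/6-31G(d)//B3LYP-D3(BJ)/def2-SVP raises the barrier, counted from the separated molecules, by 7.7 kcal/mol. On the next line, in electronic energy in the gas phase, the change from B3LYP-D3(BJ)/def2-SVP to PBE0-D3(BJ)/def2-SVP//B3LYP-D3(BJ)/def2-SVP lowers the barrier, counted from the separated molecules, by 1.9 kcal/mol. And on the bottom line, in electronic energy in the gas phase, the change from B3LYP-D3(BJ)/def2-SVP to M06-2X/6-311+G(d,p)//B3LYP-D3(BJ)/def2-SVP raises the barrier, counted from the separated molecules, by 4.0 kcal/mol.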